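The reaction as drawn is `O=[N+]([O-])c1ccc([C:6]#[N+:9][N-:5][C:2](c2ccccc2)=[O:8])cc1>>O=[N+]([O-])c1ccc(-[c:6]2[o:8][c:2](-c3ccccc3)[n:5][n:9]2)cc1`. The step drawn here, read from left to right, is a ring closure of an N-acyl nitrile imine to a 1,3,4-oxadiazole.

One bond has to be made, C6-O8, and none has to be broken. The reactant is a single open-chain molecule, and its chain runs through five atoms: C6, N9, N5, C2 and O8. The new bond joins the two ends of that chain. C6 starts with two neighbours, N9 and its aryl ring, and ends with three, O8 being the new one.

C6-N9 is a triple bond in the reactant and is drawn as a double bond in the product. C2-O8 is the carbonyl double bond of the acyl group, and it drops to a single bond. N5-C2 is a single bond in the reactant, and it rises to a double bond. The reactant carries a formal plus charge on N9 and a formal minus charge on N5, and the product carries neither.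

C6 bears a phenyl ring with a nitro group para to it, and C2 bears a plain phenyl ring. N5 and N9 bear no group beyond the chain. The product holds a five-membered ring of two carbons, two nitrogens and one oxygen, with an aryl group on each of the two carbons.

The barriers told here are electronic energies, all at B3LYP-D3(BJ)/def2-SVP; as its zero a barrier has the reactant at its lowest located minimum; the structures are the gas-phase ones throughout, and a solvent model is laid on them in single-point calculations. This step's barrier stands at 6.1 kcal/mol in the gas phase and at 7.1 kcal/mol in a conductor-like polarizable continuum model of toluene: a change of +1.0 kcal/mol. In the class as counted, 134 steps, the same change of medium shifts the barrier by +0.8 kcal/mol in the median, and by +0.3 kcal/mol to +1.0 kcal/mol in eight of ten; this step is one of the counted; it lies at the upper edge of that span. When a further step of the class is taken up, the class's rule gives that step's barrier in the conductor-like model of toluene as the one in the gas phase plus 0.8 kcal/mol, in most cases within 0.5 kcal/mol, the farthest that the span runs from its median; the margin speaks of the shift alone and leaves open whether the continuum model is right; at 0.5 kcal/mol the margin is over half of the median's 0.8 kcal/mol: the rule says which way the barrier shifts rather than how far. Worked through for this step, 6.1 kcal/mol plus 0.8 kcal/mol equals 6.9 kcal/mol; in the conductor-like model of toluene the calculation finds 7.1 kcal/mol, so that 0.2 kcal/mol lies between the two, inside the margin; had nothing been added, 1.0 kcal/mol would lie between the two.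

How often such an estimate holds was counted on some computed cases of the class; for further cases it may hold less often.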